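Notes to self on the rearrangement of `CC(C)(C)O/[CH:8]=[CH:3]\[CH2:6][O:9][CH:5]=[CH2:1]` into `CC(C)(C)O[C@@H:8]([CH2:1][CH:5]=[O:9])[CH:3]=[CH2:6]`. What sits where, as drawn: C8 carries the tert-butoxy oxygen and is double-bonded to C3, with the cis arrangement across that double bond. C3 is joined to the methylene carbon C6, and C6 hangs on the ether oxygen O9. On the other side of O9 stands a vinyl group, C5 double-bonded to the terminal methylene C1. So the six labelled atoms make one unbroken chain from C1 through C5, O9, C6 and C3 to C8.

The bookkeeping of bonds is short. C1-C8 forms. O9-C6 breaks. C5-O9 rises to a double bond, which gives the aldehyde of the product. C6-C3 rises to a double bond, the new vinyl group. C1-C5 drops to a single bond, and C3-C8 drops to a single bond. C8 ends up as a stereocentre that bears the tert-butoxy group, the vinyl group and the chain to the aldehyde. At the transition state the reacting atoms form a ring of six atoms, in the boat shape.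

Now what somebody with only the drawings would say. The forecaster reasoned that the alkoxy group on C8 would stabilise positive character growing at that end of the allyl part as the carbon-oxygen bond loosens. It reasoned that this should speed the reaction, while the boat shape should cost something against a chair. The barrier was therefore expected to sit somewhat above that of an unsubstituted chair case. The same stabilisation was expected to let the cleavage of O9-C6 run ahead of the closing of C1-C8. The forecaster thought that making a carbonyl group out of an enol ether should release energy, and it concluded that the transition state would be early. It expected a single pass over one transition state, as the forecaster pictured rearrangements of this type as concerted.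

Conventions before any number: what follows is electronic energy at B3LYP-D3(BJ)/def2-SVP in the gas phase wherever nothing else is named, with each barrier counted from the minimum at the reactant end of the path; and by bond order is meant the Wiberg bond order in the IAO basis.

Start at the reactant end and look at where the atoms stand there. 4% into the stretch of the path in which the bonds change, the electronic energy at B3LYP-D3(BJ)/def2-SVP in the gas phase stands at 17.2 kcal/mol above the minimum at the reactant end of the path; C1-C8 is 2.83 Å long (bond order 0.02), O9-C6 is 1.58 Å long (0.81).

Where is the top of the hill? In the calculation the transition state lies at 43% of the stretch of the path in which the bonds change. Regarding its position, the blind forecast that the transition state would be early does not hold: judged by how far the bond changes have come, the transition state is central.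

How high is it? The path's own profile shows a barrier in electronic energy above the minimum at the reactant end of the path at B3LYP-D3(BJ)/def2-SVP in the gas phase that comes to 32.1 kcal/mol. A single-point energy on the same geometries yields a barrier in electronic energy above the minimum at the reactant end of the path at ωB97M-V/def2-TZVP//B3LYP-D3(BJ)/def2-SVP in the gas phase that comes to 38.1 kcal/mol. Set against the height, the blind forecast of 31.0 kcal/mol for the barrier in electronic energy above the minimum at the reactant end of the path at B3LYP-D3(BJ)/def2-SVP in the gas phase came out 1.1 kcal/mol too low, which counts as a hit.

Next question: which of the two bonds has the other in tow? O9-C6 reaches half of its change at 30% of the stretch of the path in which the bonds change, whereas C1-C8 reaches half of its change at 64% of that stretch. On the sequence: the blind forecast that O9-C6 would change before C1-C8 along the path holds: along the path O9-C6 changes before C1-C8.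

Then the number of stages along the way. The forecast that the path would run in one stage holds: the path has a single stage.

Finally the product end, where the thing to check is how C1 and C8 stand to each other and how O9 and C6 have parted. 96% into the stretch of the path in which the bonds change, the electronic energy at B3LYP-D3(BJ)/def2-SVP in the gas phase stands at 9.5 kcal/mol above the minimum at the reactant end of the path; C1-C8 is 1.75 Å long (bond order 0.85), O9-C6 is 2.58 Å long (0.02).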